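Which groups sit on the reacting atoms? The reaction as drawn for the methylthio member is `CS/[CH:9]=[CH:7]/[CH:4]=[CH2:6].c1coc(C[CH:1]=[O:5])c1>>CS[C@@H:9]1[CH:7]=[CH:4][CH2:6][O:5][C@@H:1]1Cc1ccco1`. The aldehyde `[O:5]=[CH:1]Cc1ccco1` brings C1 and O5, and C1 carries the furylmethyl arm. The diene `[CH2:6]=[CH:4]/[CH:7]=[CH:9]/SC` has the methylthio group directly on its end carbon C9, an atom that receives a new bond. The hydrogen member uses the plain diene `[CH2:9]=[CH:7][CH:4]=[CH2:6]`, where C9 is a methylene end and everything else stays the same.

Which bonds change? C9-C1 and C6-O5 form, and a six-membered ring closes. C1-O5, C9-C7 and C4-C6 each drop to a single bond, while C7-C4 rises to a double bond.

What might the sulfur group do? The forecaster reasoned that the aldehyde would be the electron-poor partner and that the rate would depend on how well the diene donates into the carbonyl group. It reasoned that the lone pairs on sulfur should make the diene a stronger donor. Although a donor on C9 makes the far carbon C6, which bonds to oxygen, the diene's nucleophilic end, the forecaster mistakenly expected this help to act just at the forming bond to the carbonyl carbon. It expected the group beside that forming bond to take back part of the gain. The forecaster concluded that the methylthio member would have the clearly lower barrier, by a gap of the size a moderate heteroatom donor would give.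

How high are the two barriers? Here the level is ωB97M-V/def2-TZVP//B3LYP-D3(BJ)/def2-SVP in the gas phase, energies are told in electronic energy and a barrier is measured from the separated molecules, save where something else is named. As to the direction of the effect, the blind forecast that the methylthio member would have the lower barrier does not hold: the barrier in electronic energy above the separated molecules at ωB97M-V/def2-TZVP//B3LYP-D3(BJ)/def2-SVP in the gas phase for the methylthio member, 25.3 kcal/mol, is higher than that for the hydrogen member, 23.2 kcal/mol. The blind forecast of 3.0 kcal/mol for the gap by which the methylthio member would lie below the other, both barriers taken in electronic energy above the separated molecules at ωB97M-V/def2-TZVP//B3LYP-D3(BJ)/def2-SVP in the gas phase, came out 5.1 kcal/mol too large. Set side by side in the calculation, the barrier in electronic energy above the separated molecules at ωB97M-V/def2-TZVP//B3LYP-D3(BJ)/def2-SVP in the gas phase of the methylthio member lies 2.1 kcal/mol above that of the hydrogen member.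

What do the two transition states look like? In each member the reacting atoms form a ring of six atoms, on an endo path. By bond order is meant the Wiberg bond order in the IAO basis, by charge the IAO charge, at B3LYP-D3(BJ)/def2-SVP. The transition state is central in both members. The two members are about the same in the mean share of their change in bond order that the two forming bonds have made, the charge on C6 and the charge on C1, all at the transition state.

What happens at the substituted carbon? The methylthio group stands on C9, and the bond to ask about is C9-C1. At that end of the bond, the charge on C9 at the transition state of the methylthio member, -0.26 e, is more positive than that at the transition state of the hydrogen member, -0.29 e.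

And at the oxygen? The other forming bond is C6-O5. The methylthio member shows a charge of -0.43 e on O5 at the transition state of the methylthio member, and the hydrogen member shows a charge of -0.45 e on O5 at the transition state of the hydrogen member.

How evenly do the two forming bonds change? The synchronicity at the transition state of the methylthio member, 0.96, is larger than that at the transition state of the hydrogen member, 0.86.

Where does the step end? The reaction energy in electronic energy between the separate, relaxed molecules of the two sides at ωB97M-V/def2-TZVP//B3LYP-D3(BJ)/def2-SVP in the gas phase for the hydrogen member, -29.4 kcal/mol, and that for the methylthio member, -28.6 kcal/mol, are about the same.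

A second pair of barriers remains: the barrier in electronic energy above the separated molecules at B3LYP-D3(BJ)/def2-SVP in the gas phase for the hydrogen member, 18.3 kcal/mol, is lower than that for the methylthio member, 19.9 kcal/mol.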